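`N#C[c:5]1[cH:6][cH:3]o[cH:8]1.CC1(C)CC(C)(C)[C:2]1=[S:1]>>CC1(C)CC(C)(C)[C:2]12[C@H:3]1O[C@H:8]([C:5](C#N)=[CH:6]1)[S:1]2`

`Br[c:5]1[cH:6][cH:3]o[cH:8]1.CC1(C)CC(C)(C)[C:2]1=[S:1]>>CC1(C)CC(C)(C)[C:2]12[C@H:3]1O[C@H:8]([C:5](Br)=[CH:6]1)[S:1]2`

Each of the two reactions drawn here, read from left to right, is a hetero-Diels-Alder reaction of a diene with a thiocarbonyl compound.

The cyano member has a cyano group where the bromo member has a bromine atom, and that is the one change between the two drawings. Each diene is a furan, a five-membered ring of four carbons and one oxygen. Its two carbons bonded to oxygen are C3 and C8; C6 is bonded to C3, C5 to C8, and C5 and C6 to each other. The changed group sits on C5. The partner is the same thioketone in both members: a four-membered carbon ring holding a thiocarbonyl group, with two methyl groups on each of the ring carbons beside it and a methylene as the remaining ring atom. The thiocarbonyl carbon is C2 and its sulfur is S1.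

In both members two bonds form, C3-C2 and C8-S1, and no bond breaks outright. C2-S1 drops to a single bond, C3-C6 and C5-C8 each drop to a single bond, and C6-C5 rises to a double bond. C5 takes no new bond to the partner itself: it stands next to C8, one of the two furan carbons that do, and two bonds from C3, through C6.

Each product is a bridged bicycle: a new six-membered ring containing sulfur, with the old furan oxygen as a one-atom bridge across it, and the four-membered ring attached through a spiro carbon. The cyano group or the bromine stays on C5, now an alkene carbon.

Each structure is the one optimised at B3LYP-D3(BJ)/def2-SVP, whatever the level of its energy; electronic energy and the gas phase apply to every barrier here; a barrier means, for both members, the height above the separated molecules; which barrier is the lower is said only for gaps over 1.0 kcal/mol.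

At M06-2X/def2-TZVP one finds a barrier of 19.9 kcal/mol for the cyano member and of 18.1 kcal/mol for the bromo member; the bromo member's is the lower by 1.8 kcal/mol.

The cyano member comes to a barrier of 19.4 kcal/mol at ωB97M-V/def2-TZVP, the bromo member to one of 17.6 kcal/mol: the two lie 1.8 kcal/mol apart, and the bromo member has the lower barrier.

The change from M06-2X/def2-TZVP to ωB97M-V/def2-TZVP moves the cyano member's barrier by -0.5 kcal/mol and the bromo member's by -0.5 kcal/mol; the gap, the bromo member's barrier less the cyano member's, stays at -1.8 kcal/mol: unchanged to the tenth.

Taking the counted pairs of the class together, 31 pairs of 52 reactions, barriers move by 0.7 kcal/mol in the median, gaps by 0.1 kcal/mol, each taken without its sign; in eight of ten pairs the gap moves by 0.2 kcal/mol at most; of the 16 pairs whose gap is called at M06-2X/def2-TZVP, the order at ωB97M-V/def2-TZVP is the same in 14, the reverse in none and too close to call in 2; this pair is among those counted.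

As for a further pair of this class, the gap at ωB97M-V/def2-TZVP is estimated as the gap at M06-2X/def2-TZVP, plus or minus 0.2 kcal/mol in eight cases of ten; a single barrier is another matter: its median move, 0.7 kcal/mol, is at least twice the gap's, 0.1 kcal/mol; none of these numbers says how accurate either level is.

Worked on this pair: a move of 0.0 kcal/mol, within the allowance of 0.2 kcal/mol; the order of the two holds, with the bromo member the lower at M06-2X/def2-TZVP as at ωB97M-V/def2-TZVP.

How often such an estimate holds was counted on some computed cases of the class; for further cases it may hold less often.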